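Which groups sit on the reacting atoms in `CC(C)(C)[C:7](c1ccco1)=[O+:8][BH3-:5]>>CC(C)(C)[C@@H:7](c1ccco1)[O:8][BH2:5]`? C7 carries a tert-butyl group and a furan ring, and the ring is joined to it through the ring carbon beside the ring oxygen.

The step drawn here, read from left to right, is a hydride shift from boron to carbon in the Lewis adduct of a borane and a carbonyl compound.

What is each molecule? On the left stands `[BH3-:5][O+:8]=[C:7](c1ccco1)C(C)(C)C`. In it O8 bears a formal positive charge and B5 a formal negative charge, and B5 holds three hydrogens, H5 among them. The two formal charges cancel, and the molecule is neutral. On the right stands `[BH2:5][O:8][C@H:7](c1ccco1)C(C)(C)C`, an alkoxyborane. In it O8 and B5 are formally uncharged, and B5 holds two hydrogens.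

Which bonds are new on the product side, and which are gone? H5-C7 forms, and it is the one new bond as drawn. B5-H5 breaks, the one bond lost as drawn. C7-O8 drops to a single bond.

What becomes of C7 as a centre? On the left it has no drawn configuration. On the right it carries four different substituents and is a stereocentre, drawn as one enantiomer.

Everything here is at B3LYP-D3(BJ)/def2-SVP in the gas phase, the geometries and harmonic frequencies too; both reaction energies are differences between the reactant and the product, each at its lowest located minimum, product side less reactant side; in this class one molecule becomes another; each species counts as an ideal gas at 1 atm, 298.15 K.

For this step the calculation gives a reaction energy of -28.6 kcal/mol in electronic energy and of -27.8 kcal/mol in free energy: its correction is +0.8 kcal/mol.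

This correction is made of +1.7 kcal/mol in zero-point energy and thermal enthalpy and -0.9 kcal/mol in the entropy term.

For the 14,077 computed steps of whatever class in which one molecule becomes another, the largest with 26 non-hydrogen atoms, the median of the corrections is 0.0 kcal/mol and four in five fall between -1.7 kcal/mol and +2.8 kcal/mol; a step of an unknown class can go by its electronic reaction energy alone, give or take 2.8 kcal/mol.

Narrowed to this class (253 counted steps) the median correction is +2.8 kcal/mol and four in five fall between +1.7 kcal/mol and +3.7 kcal/mol; the step told here stands under that range.

The reaction energy in free energy of a further step of this class is estimated by its electronic reaction energy plus 2.8 kcal/mol, the margin being 1.1 kcal/mol (how far that range reaches from its median); the margins told here describe the correction's spread, not the reaction energy's accuracy.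

Worked on this step, the rule by the count of molecules keeps -28.6 kcal/mol; computed: -27.8 kcal/mol; 0.8 kcal/mol apart, inside the count's margin of 2.8 kcal/mol.

The class's rule, worked likewise: -28.6 kcal/mol plus 2.8 kcal/mol gives -25.8 kcal/mol, 2.0 kcal/mol from the computed -27.8 kcal/mol, outside the class's margin of 1.1 kcal/mol; here the coarser rule comes nearer.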